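`COc1ccccc1[C:7]1([C:3](=[O:5])[N-:9][Br:4])CCC1`

What is the barrier of this step, and which numbers can be quoted for one saddle point? On C7 sit the carbonyl carbon C3 and an aryl ring that carries a methoxy group next to its point of attachment. C3 bears O5 and N9, and N9 bears Br4 and the formal negative charge. The drawn molecule also holds a four-membered carbon ring. The step as drawn is `COc1ccccc1[C:7]1([C:3](=[O:5])[N-:9][Br:4])CCC1>>COc1ccccc1[C:7]1([N:9]=[C:3]=[O:5])CCC1.[Br-:4]`. As drawn, from left to right, this step is a Hofmann rearrangement of an N-haloamide anion to an isocyanate and a halide ion. C7-N9 forms, while C7-C3 and N9-Br4 break. C3-N9 gains double-bond character.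

How high is the saddle point of this change, and what becomes of that height under another kind of energy or another level of theory? The level is ωB97M-V/def2-TZVP//B3LYP-D3(BJ)/ma-def2-SVP (with p functions on hydrogen) in a conductor-like polarizable continuum model of water, the energies are given in electronic energy and a barrier is counted from the reactant at its lowest located minimum, unless something else is named; the geometries were optimised in that medium too. The step has a barrier of 20.0 kcal/mol above the reactant at its lowest located minimum, in electronic energy at ωB97M-V/def2-TZVP//B3LYP-D3(BJ)/ma-def2-SVP (with p functions on hydrogen) in a conductor-like polarizable continuum model of water.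

Now the kinds of energy, one by one. Zero-point energy enters next, and the calculation arrives at a barrier of 18.4 kcal/mol above the reactant at its lowest located minimum, in electronic energy with zero-point energy at ωB97M-V/def2-TZVP//B3LYP-D3(BJ)/ma-def2-SVP (with p functions on hydrogen) in a conductor-like polarizable continuum model of water. Enthalpy brings a barrier of 18.6 kcal/mol above the reactant at its lowest located minimum, in enthalpy at ωB97M-V/def2-TZVP//B3LYP-D3(BJ)/ma-def2-SVP (with p functions on hydrogen) in a conductor-like polarizable continuum model of water. The harmonic free energy brings a barrier of 17.9 kcal/mol above the reactant at its lowest located minimum, in free energy (harmonic, 1 atm) at ωB97M-V/def2-TZVP//B3LYP-D3(BJ)/ma-def2-SVP (with p functions on hydrogen) in a conductor-like polarizable continuum model of water. The treatment of low modes after Grimme gives each vibration an entropy between that of a harmonic oscillator and that of a free rotor, closer to the rotor the softer the vibration, and it keeps zero-point energy and enthalpy harmonic. That treatment yields a barrier of 17.9 kcal/mol above the reactant at its lowest located minimum, in free energy (low modes after Grimme, 1 atm) at ωB97M-V/def2-TZVP//B3LYP-D3(BJ)/ma-def2-SVP (with p functions on hydrogen) in a conductor-like polarizable continuum model of water. The other standard state comes with a barrier of 17.9 kcal/mol above the reactant at its lowest located minimum, in free energy (harmonic, 1 M) at ωB97M-V/def2-TZVP//B3LYP-D3(BJ)/ma-def2-SVP (with p functions on hydrogen) in a conductor-like polarizable continuum model of water. With the low modes treated as just described, it comes with a barrier of 17.9 kcal/mol above the reactant at its lowest located minimum, in free energy (low modes after Grimme, 1 M) at ωB97M-V/def2-TZVP//B3LYP-D3(BJ)/ma-def2-SVP (with p functions on hydrogen) in a conductor-like polarizable continuum model of water.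

Back in electronic energy, what does the barrier read when the geometries stay and the level of theory changes? Level after level on the same structures (the saddle point and the minima on both sides, from B3LYP-D3(BJ)/ma-def2-SVP (with p functions on hydrogen)), the barrier in electronic energy above the reactant at its lowest located minimum in a conductor-like polarizable continuum model of water reads 14.0 kcal/mol at B3LYP-D3(BJ)/ma-def2-SVP (with p functions on hydrogen), 12.7 kcal/mol at B3LYP-D3(BJ)/def2-TZVP, 19.0 kcal/mol at M06-2X/def2-TZVP, 19.2 kcal/mol at ωB97X-D/def2-TZVP and 20.0 kcal/mol at ωB97M-V/def2-TZVP.

Where does the step lead? It ends at the isocyanate `COc1ccccc1C1(N=C=O)CCC1` and the halide ion `[Br-]`. The step shows a reaction energy that comes to -45.3 kcal/mol between the minima at the two ends of the path, in electronic energy at ωB97M-V/def2-TZVP//B3LYP-D3(BJ)/ma-def2-SVP (with p functions on hydrogen) in a conductor-like polarizable continuum model of water. The calculation also returns a reaction energy that comes to -47.4 kcal/mol between the minima at the two ends of the path, in electronic energy at B3LYP-D3(BJ)/ma-def2-SVP (with p functions on hydrogen) in a conductor-like polarizable continuum model of water.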